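`C[C:8]#[N+:1][O-:7].CC[C:5](C(=O)OC)=[CH2:6]`

The ring in which the bonds change has five atoms: C8, N1 and O7 come from one molecule, C5 and C6 from the other. The molecule that supplies C8, N1 and O7 is acetonitrile oxide, `C[C:8]#[N+:1][O-:7]`. As drawn, C8 is joined to N1 by a triple bond and N1 is joined to O7 by a single bond; N1 carries a positive formal charge and O7 a negative one. A methyl group sits on C8, and no other group is attached to this chain of three atoms. The other molecule, `[CH2:6]=[C:5](CC)C(=O)OC`, is a methyl acrylate with an ethyl group on the carbon that bears the ester. Its double bond joins C5 to C6. C6 is a methylene end, with two hydrogens and no other group. C5 carries both substituents: the ethyl group and the methyl ester group, the latter attached through its carbonyl carbon.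

Two bonds form in the reaction: C8-C5 joins the carbon end of the chain to the substituted carbon of the double bond, and O7-C6 joins the oxygen end to the methylene carbon. In the same step, C8-N1 drops to a double bond and C5-C6 drops to a single bond. N1-O7 is drawn as a single bond on both sides of the reaction.

The product, `CC[C@:5]1(C(=O)OC)[CH2:6][O:7][N:1]=[C:8]1C`, is a neutral ring of five atoms, which runs from C5 through C8, N1, O7 and C6 back to C5. The methyl group remains on C8, now doubly bonded to N1. O7 links N1 to C6, and C6 remains a methylene group, now lying between O7 and C5. C5 is a stereocentre in the ring with four carbon neighbours: C8, C6, the first carbon of the ethyl group and the carbonyl carbon of the ester.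

48 reactions that we have computed ourselves make up a card of this reaction's class: each, as drawn, a 1,3-dipolar cycloaddition of a nitrile oxide to an alkene, each with a path that joins its two ends; all of them are computed here along the path that bonds the substituted carbon of the alkene to the carbon end of the dipole, pair a nitrile oxide with a 1,1-disubstituted alkene, and vary in the group on the nitrile oxide's carbon and in the group on the acrylate carbon that bears the ester. The level is ωB97M-V/def2-TZVP//B3LYP-D3(BJ)/def2-SVP in the gas phase, the energies are electronic, and a barrier counts from the separated molecules. On the card the middle eight tenths of the barriers run from 9.2 kcal/mol to 14.7 kcal/mol, around a median of 11.9 kcal/mol. How far such an estimate carries, the members show: left out in turn and given the median of the others, they are missed by 1.8 kcal/mol on the mean; for 58% of them the estimate lies within two kcal/mol. Made without this reaction, the estimate is 11.9 kcal/mol. Calculated, the barrier is 11.3 kcal/mol. Among the card's barriers this one lies inside the span that holds eight of ten. The estimate missed by 0.6 kcal/mol, too high; that is smaller than the card's mean error of 1.8 kcal/mol. At the saddle point, for C8-C5 eight of ten of the card's reactions have 2.20 Å to 2.29 Å, the card estimates 2.24 Å, and the calculation gives 2.25 Å; for O7-C6 eight of ten of the card's reactions have 2.11 Å to 2.25 Å, the card estimates 2.20 Å, and the calculation gives 2.15 Å. By how far its bonds have changed, this is an early transition state.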